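`C[SiH2:2][CH2:7]/[CH:9]=[CH:1]/C1CCC1>>C[SiH2:2][C@@H:1](C1CCC1)[CH:9]=[CH2:7]`

`C[SiH2:2][CH2:7]/[CH:9]=[CH:1]/c1ccc(F)cc1>>C[SiH2:2][C@H:1](c1ccc(F)cc1)[CH:9]=[CH2:7]`

Read from left to right, both reactions drawn here are of one class: each is a 1,3-silyl shift of an allylsilane.

Both reactions keep the same core. In each reactant, the silicon atom Si2 carries one methyl group and two hydrogens and is joined to the methylene carbon C7; C7 is bonded to C9, and C9 is joined by a double bond to C1. In the cyclobutyl member and in the 4-fluorophenyl member alike, the Si2-C1 bond forms and the Si2-C7 bond breaks, so that silicon is bonded at the other end of the three-carbon chain. In the same step, C9-C1 drops to a single bond and C7-C9 rises to a double bond. One group differs between the two members, and it sits directly on C1, an atom that takes up a bond to silicon. In the cyclobutyl member this group is attached through one ring carbon. That ring is saturated and holds four carbons. In the 4-fluorophenyl member the group is a benzene ring, also attached through one ring carbon, with fluorine on the carbon opposite. Each product has a terminal vinyl unit, made up of C7 and C9, on C1, which also bears Si2, one hydrogen and the varied group.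

A gap is called only where it is larger than 1.0 kcal/mol; all barriers here are electronic energies from one level, B3LYP-D3(BJ)/def2-SVP; for either member a barrier is the height above the reactant at its lowest located minimum; no structure is optimised anew in the solvent model: the geometries are the gas-phase ones. The barriers in the gas phase are 52.2 kcal/mol for the cyclobutyl member and 47.9 kcal/mol for the 4-fluorophenyl member, a gap of 4.3 kcal/mol with the 4-fluorophenyl member as the lower. In a conductor-like polarizable continuum model of acetonitrile the barrier is 51.4 kcal/mol for the cyclobutyl member and 46.8 kcal/mol for the 4-fluorophenyl member; the 4-fluorophenyl member's is the lower by 4.6 kcal/mol. Set against the gas phase, the conductor-like model of acetonitrile moves the cyclobutyl member's barrier by -0.8 kcal/mol and the 4-fluorophenyl member's by -1.1 kcal/mol; the gap between the two, counted as the 4-fluorophenyl member's barrier less the cyclobutyl member's, changes from -4.3 kcal/mol to -4.6 kcal/mol, by 0.3 kcal/mol. With 257 pairs of 198 reactions of this class counted, 1.1 kcal/mol is the median size of a barrier's move and 0.3 kcal/mol that of a gap's; eight of ten gaps move by 0.9 kcal/mol or less; 166 of the pairs have a gap that is called in the gas phase: in the conductor-like model of acetonitrile the order is kept in 160 of these, turned round in none and too close to call in 6; this pair is among those counted. When a further pair of the class is taken up, carry the gap over from the gas phase to the conductor-like model of acetonitrile unchanged and allow 0.9 kcal/mol, which covers eight cases of ten; the barriers themselves move at least twice as far: 1.1 kcal/mol in the median against 0.3 kcal/mol; what is counted is what the change of medium does to a pair's gap, not the error of the continuum model. This pair's gap moves by 0.3 kcal/mol, within the allowance of 0.9 kcal/mol; the pair's order holds: the 4-fluorophenyl member has the lower barrier in the gas phase and in the conductor-like model of acetonitrile.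

How often such an estimate holds was counted on some computed cases of the class; for further cases it may hold less often.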